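`[BH3-:4][NH3+:8].COC[C@H](C)[CH:5]=[O:6]`

Both reactions start from the same boron-nitrogen reagent, `[BH3-][NH3+]`, and both act on an aldehyde group with carbon C5 and oxygen O6. Drawn for the methoxymethyl member, the step is `[BH3-:4][NH3+:8].COC[C@H](C)[CH:5]=[O:6]>>[BH2:4][NH2:8].COC[C@H](C)[CH2:5][OH:6]`. Two bonds form, H4-C5 and H8-O6, and two break, B4-H4 and H8-N8. Hydrogen H4 passes from boron to the carbonyl carbon, and hydrogen H8 passes from nitrogen to the carbonyl oxygen. C5-O6 drops to a single bond, and the products are an alcohol and `BN`.

The one change lies on the carbon bonded to C5. That carbon carries a methyl group and a hydrogen in both aldehydes, and its third substituent differs: methoxymethyl in `COC[C@H](C)[CH:5]=[O:6]`, 4-bromophenyl in `C[C@@H]([CH:5]=[O:6])c1ccc(Br)cc1`. The changed group therefore stands on the neighbour of a reacting atom, and the carbon bearing it gains and loses no bond. How high is the barrier in each member? Does the change reach the new bond at C5, the reacting atom closest to it? What happens at the other three bonds?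

Unless something else is named, an energy here is an electronic energy at ωB97M-V/def2-TZVP on geometries from B3LYP-D3(BJ)/def2-SVP in the gas phase, and a barrier is counted from the separated molecules. For this pair, from the 4-bromophenyl member to the methoxymethyl member the barrier in electronic energy above the separated molecules at ωB97M-V/def2-TZVP//B3LYP-D3(BJ)/def2-SVP in the gas phase goes up by 2.7 kcal/mol, from 2.0 kcal/mol to 4.7 kcal/mol.

The transition state of each member comes next, bond by bond. By bond order is meant the Wiberg bond order in the IAO basis, by charge the IAO charge, at B3LYP-D3(BJ)/def2-SVP. The neighbour of the changed carbon is C5, and the bond to ask about is H4-C5. H4-C5 at the transition state of the methoxymethyl member, 1.42 Å, is longer than that bond at the transition state of the 4-bromophenyl member, 1.38 Å. How far has this bond come, measured against the two bonds at H8? H4-C5 is further along than H8-O6 at the transition state of the 4-bromophenyl member, and at the transition state of the 4-bromophenyl member, H4-C5 is further along than H8-N8.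

B4-H4 is the bond that gives up the hydrogen arriving at C5. At the transition state of the 4-bromophenyl member, B4-H4 and H4-C5 are about equally far along, and at the transition state of the methoxymethyl member, B4-H4 and H4-C5 are about equally far along. Measured against the bonds at H8, at the transition state of the 4-bromophenyl member, H8-O6 is less advanced than B4-H4, and B4-H4 is further along than H8-N8 at the transition state of the 4-bromophenyl member. In the other reaction, at the transition state of the methoxymethyl member, B4-H4 is further along than H8-O6, and at the transition state of the methoxymethyl member, B4-H4 is further along than H8-N8.

Hydrogen H8 moves between N8 and O6, and its two bonds can be set against each other. At the transition state of the 4-bromophenyl member, H8-O6 and H8-N8 are about equally far along, and H8-O6 and H8-N8 are about equally far along at the transition state of the methoxymethyl member.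

What charge sits on boron as H4 moves away? The optimised structures have B4 with a charge of -0.16 e at the transition state of the 4-bromophenyl member and B4 with a charge of -0.18 e at the transition state of the methoxymethyl member. For the other distances and charges, the two members are about the same in the H8-O6 distance, the H8-N8 distance, the B4-H4 distance, the charge on H8, the charge on N8, the charge on H4, the charge on C5 and the charge on O6, all at the transition state.

How far along the path do these structures stand? The transition state is early in both members. Where does each step end? The reaction energy in electronic energy between the separate, relaxed molecules of the two sides at ωB97M-V/def2-TZVP//B3LYP-D3(BJ)/def2-SVP in the gas phase for the 4-bromophenyl member, -24.3 kcal/mol, is higher than that for the methoxymethyl member, -25.6 kcal/mol.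

A second pair of barriers closes the comparison: the barrier in electronic energy above the separated molecules at B3LYP-D3(BJ)/def2-SVP in the gas phase for the 4-bromophenyl member, -4.5 kcal/mol, is lower than that for the methoxymethyl member, -0.8 kcal/mol.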